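`CC(C)=[C:7]=[NH:4].C[CH2:6][CH3:5]`

I start with the ring of six atoms in which the bonds change: C6, H6, C7, N4, H5 and C5. The reaction as drawn is `CC(C)=[C:7]=[NH:4].C[CH2:6][CH3:5]>>C[CH:6]=[CH2:5].CC(C)=[CH:7][NH2:4]`. Let me read it slowly. One partner is `CC(C)=[C:7]=[NH:4]`. Its C7 carries two double bonds, one to N4 and one to the carbon with the two methyl groups. The other partner is `C[CH2:6][CH3:5]`, a chain of three carbons. C6 is its middle carbon and C5 is an end carbon, and the two are neighbours.

Now the bookkeeping. On the left, H6 sits on C6 and H5 sits on C5. On the right, the former H6 sits on C7 and the former H5 sits on N4. So C6-H6 breaks and C5-H5 breaks. H6-C7 forms and H5-N4 forms. That makes two bonds lost and two gained, all four of them to hydrogen. C6-C5 rises to a double bond. N4-C7 drops to a single bond. The two molecules on the right are `C=CC` and `CC(C)=CN`.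

I write down what the drawing leaves open. How high is the saddle point? Where on the path does it lie? Do the bonds to hydrogen change together, or one after the other? I keep those three questions in front of me.

Before any height, I fix the terms. The level is B3LYP-D3(BJ)/def2-SVP in the gas phase and the energies are given in electronic energy, unless something else is named; a barrier is counted from the complex of the two partners. The bond orders are of Wiberg's kind, in the IAO basis.

Now I walk the path from the reactant end. Each of the two hydrogens has an old partner and a new one, and I keep both distances in view. 27% into the stretch of the path in which the bonds change, the electronic energy at B3LYP-D3(BJ)/def2-SVP in the gas phase stands at 31.4 kcal/mol above the complex of the two partners; H6-C7 is 1.65 Å long (bond order 0.13), H5-N4 is 1.69 Å long (0.10), C6-H6 is 1.13 Å long (0.81), C5-H5 is 1.10 Å long (0.85).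

On to the top of the climb, and my opening question. The saddle point carries a 45.7 kcal/mol barrier in electronic energy above the complex of the two partners at B3LYP-D3(BJ)/def2-SVP in the gas phase. Beside it stands a 53.8 kcal/mol barrier in electronic energy above the complex of the two partners at ωB97M-V/def2-TZVP//B3LYP-D3(BJ)/def2-SVP in the gas phase.

Where along the stretch is that top? The transition state comes at 51% of the stretch of the path in which the bonds change. Judged by how far the bond changes have come, the transition state is central.

Now each hydrogen by itself. I take H6 and its two bonds. C6-H6 reaches half of its change at 48% of the stretch of the path in which the bonds change, and H6-C7 reaches half of its change at 48% of that stretch. I ask the same at the saddle point. C6-H6 and H6-C7 are about equally far along at the transition state. Then I take H5 and its two bonds. C5-H5 reaches half of its change at 54% of the stretch of the path in which the bonds change, and H5-N4 reaches half of its change at 54% of that stretch. Again I ask at the saddle point. At the transition state, C5-H5 and H5-N4 are about equally far along.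

How many stages does the whole change take? The path has a single stage.

I go on past the saddle point and look at the same four bonds once more, at the far edge of the stretch. 98% into the stretch of the path in which the bonds change, the electronic energy at B3LYP-D3(BJ)/def2-SVP in the gas phase stands at 16.1 kcal/mol above the complex of the two partners; H6-C7 is 1.09 Å long (bond order 0.87), H5-N4 is 1.03 Å long (0.87), C6-H6 is 1.78 Å long (0.06), C5-H5 is 1.93 Å long (0.05). The point at 98% of that stretch is not the path's end: its energy stands 18.4 kcal/mol above the minimum at the product end of the path. The calculation gives a -2.3 kcal/mol reaction energy in electronic energy between the minima at the two ends of the path at B3LYP-D3(BJ)/def2-SVP in the gas phase.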